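`o1[cH:3][cH:9][cH:1][cH:7]1.O=C1C=C(F)C(=O)[CH:2]=[CH:4]1`

Six atoms carry the whole of the change in this cycloaddition: C3, C9, C1 and C7 of the furan `c1ccoc1` and C2 and C4 of the fluorinated quinone `O=C1C=CC(=O)C(F)=C1`. At the saddle point these reacting atoms form a ring of six, and the approach is exo. With labels, the step is `o1[cH:3][cH:9][cH:1][cH:7]1.O=C1C=C(F)C(=O)[CH:2]=[CH:4]1>>O=C1C=C(F)C(=O)[C@@H:2]2[C@@H:7]3O[C@@H:3]([CH:9]=[CH:1]3)[C@H:4]12`. The drawn structures tell what has to happen. C3-C4 forms and C7-C2 forms, and these are the two new bonds. C3-C9 drops to a single bond, C1-C7 drops to a single bond, and C4-C2 drops to a single bond. C9-C1 rises to a double bond. The ring oxygen of the furan stays bonded to C3 and C7 and becomes the bridge of the product `O=C1C=C(F)C(=O)[C@H]2[C@@H]1[C@@H]1C=C[C@H]2O1`. The fluorine stands on the other carbon-carbon double bond of the quinone, which is drawn unchanged on both sides of the arrow.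

The saddle point and the minima on both sides were optimised at B3LYP-D3(BJ)/def2-SVP. Every other level discussed below enters as a single point on those geometries. What a reader of such a case needs to know is this: how high is the barrier at the level of the geometries, what does each further level give for it, and by how much does each differ from the first?

As to convention, the level is B3LYP-D3(BJ)/def2-SVP in the gas phase and the energies are given in electronic energy, unless something else is named; a barrier is counted from the separated molecules. For the exo approach of the two molecules, the optimisation level yields a 12.4 kcal/mol barrier in electronic energy above the separated molecules at B3LYP-D3(BJ)/def2-SVP in the gas phase. The remaining levels are taken by name, one after another. Next in the series stands a 20.4 kcal/mol barrier in electronic energy above the separated molecules at B3LYP/6-31G(d)//B3LYP-D3(BJ)/def2-SVP in the gas phase. On the same geometries, the third entry is an 11.3 kcal/mol barrier in electronic energy above the separated molecules at B3LYP-D3(BJ)/6-31G(d)//B3LYP-D3(BJ)/def2-SVP in the gas phase. Then comes an 11.4 kcal/mol barrier in electronic energy above the separated molecules at M06-2X/6-31G(d)//B3LYP-D3(BJ)/def2-SVP in the gas phase. The fifth entry is a 7.5 kcal/mol barrier in electronic energy above the separated molecules at PBE0-D3(BJ)/def2-SVP//B3LYP-D3(BJ)/def2-SVP in the gas phase, and the sixth is a 14.4 kcal/mol barrier in electronic energy above the separated molecules at ωB97X-D/6-311+G(d,p)//B3LYP-D3(BJ)/def2-SVP in the gas phase.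

The reaction energies belong to a separate question, namely where the product lies against the two separate molecules. The calculation finds a reaction energy in electronic energy between the separate, relaxed molecules of the two sides at B3LYP-D3(BJ)/def2-SVP in the gas phase that comes to -6.6 kcal/mol. In the same sequence of names there follow a reaction energy in electronic energy between the separate, relaxed molecules of the two sides at B3LYP/6-31G(d)//B3LYP-D3(BJ)/def2-SVP in the gas phase that comes to -0.2 kcal/mol and a reaction energy in electronic energy between the separate, relaxed molecules of the two sides at B3LYP-D3(BJ)/6-31G(d)//B3LYP-D3(BJ)/def2-SVP in the gas phase that comes to -8.6 kcal/mol. Beyond these stands a reaction energy in electronic energy between the separate, relaxed molecules of the two sides at M06-2X/6-31G(d)//B3LYP-D3(BJ)/def2-SVP in the gas phase that comes to -13.2 kcal/mol. The last two entries are a reaction energy in electronic energy between the separate, relaxed molecules of the two sides at PBE0-D3(BJ)/def2-SVP//B3LYP-D3(BJ)/def2-SVP in the gas phase that comes to -16.1 kcal/mol and a reaction energy in electronic energy between the separate, relaxed molecules of the two sides at ωB97X-D/6-311+G(d,p)//B3LYP-D3(BJ)/def2-SVP in the gas phase that comes to -12.1 kcal/mol.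

What remains is the shift of the barrier against the level of the geometries, for this one saddle point and these levels only. In electronic energy in the gas phase, the change from B3LYP-D3(BJ)/def2-SVP to B3LYP/6-31G(d)//B3LYP-D3(BJ)/def2-SVP raises the barrier, counted from the separated molecules, by 8.0 kcal/mol. In electronic energy in the gas phase, the change from B3LYP-D3(BJ)/def2-SVP to B3LYP-D3(BJ)/6-31G(d)//B3LYP-D3(BJ)/def2-SVP lowers the barrier, counted from the separated molecules, by 1.1 kcal/mol. In electronic energy in the gas phase, the change from B3LYP-D3(BJ)/def2-SVP to PBE0-D3(BJ)/def2-SVP//B3LYP-D3(BJ)/def2-SVP lowers the barrier, counted from the separated molecules, by 4.9 kcal/mol. In electronic energy in the gas phase, the change from B3LYP-D3(BJ)/def2-SVP to ωB97X-D/6-311+G(d,p)//B3LYP-D3(BJ)/def2-SVP raises the barrier, counted from the separated molecules, by 2.0 kcal/mol.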